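A: Bonds to make and break in `O=C1NC(=O)S/C1=C\c1ccc(cc1)/[CH:1]=[CH:9]/C(=O)c1ncccc1.[CH:8]1=[CH:3]C[CH:6]=[CH:7]1>>c1cccc(n1)C(=O)[C@@H:9]1[C@H:6]2[CH:7]=[CH:8][C@H:3](C2)[C@H:1]1c1ccc(/C=C2/C(=O)NC(S2)=O)cc1`: C1-C3 and C9-C6 form, and none breaks outright.

B: As drawn, the step is a Diels-Alder reaction. What becomes of the double bonds?

A: C1-C9 drops to a single bond, C3-C8 turns into a single bond, C7-C6 falls to a single bond, and C8-C7 turns into a double bond.

B: Which groups sit on the reacting atoms?

A: C1 carries a benzene ring, and the opposite side of that ring bears a carbon-carbon double bond to a five-membered ring holding sulfur and nitrogen. C9 carries a carbonyl group whose carbon is bonded to a pyridine ring. C3 and C6 are the ring ends of the cyclopentadiene, joined through its methylene carbon.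

B: The two ends of the substrate's double bond carry different groups. Are C1-C3 and C9-C6 equally long at the transition state?

A: C1-C3 in the transition state, 2.16 Å, is shorter than C9-C6, 2.24 Å.

B: And in the product?

A: There the calculation gives C1-C3 at 1.57 Å at the end of the path and C9-C6 at 1.58 Å in the path's last minimum.

B: What character do the changing bonds have at the saddle point?

A: Here, the charges and the Wiberg bond orders were computed with GFN2-xTB. The new bonds show C1-C3 with a bond order of 0.33 in the transition state and C9-C6 with a bond order of 0.29. On the substrate side we find C1-C9 with a bond order of 1.40. The ring of the cyclopentadiene has C3-C8 with a bond order of 1.44, C8-C7 with a bond order of 1.41 and C7-C6 with a bond order of 1.46.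

B: Which partner gives charge to the other?

A: The cyclopentadiene has given up electron density at the transition state, and the substrate has taken up electron density at the saddle point.

B: How high is the barrier?

A: The coordinates and energies are those of OrbMol v2 (a neural network potential). The potential was trained to match ωB97M-V/def2-TZVPD. Energies and geometries both include a correction from a small network taught on related steps at the potential's target DFT level. For what comes now, counting starts at the two partners' complex, with gas-phase electronic energy. This step has an activation barrier of 17.7 kcal/mol. Only one starting arrangement and conformer of the partners was followed.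

B: Where does the step end?

A: For the product, the calculation finds a -20.8 kcal/mol reaction energy from start to end of the path. The carbonyl group on the alkene lies away from the diene (exo), and the other approach is not told here.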